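`C[Si](C)(C)[C:1]1=[CH:2][CH2:8]C[CH2:3]1>>C[Si](C)(C)[C:1]1=[CH:3]C[CH:8]=[CH:2]1.[H][H]`

`FC(F)(F)[C:1]1=[CH:2][CH2:8]C[CH2:3]1>>FC(F)(F)[C:1]1=[CH:3]C[CH:8]=[CH:2]1.[H][H]`

The two reactions drawn here belong to one class: read from left to right, each is a loss of dihydrogen from a five-membered ring (a 1,4-elimination across the ring).

A single group changes between the two structures: C1 carries a trimethylsilyl group in the trimethylsilyl member and a trifluoromethyl group in the trifluoromethyl member. Each reactant is a cyclopentene with its double bond between C1 and C2. C2 is joined to C8, C1 is joined to C3, and an unlabelled methylene carbon links C3 and C8. In both members the C3-H3 and H8-C8 bonds break and the H8-H3 bond forms. C8-C2 rises to a double bond, C1-C3 rises to a double bond, and C2-C1 drops to a single bond. The changed group stands on C1, an atom that neither gains nor loses a neighbour. C1 lies next to C3, which gives up H3, and two bonds from C8, which gives up H8. The products are dihydrogen and a cyclopentadiene that still carries the group on C1.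

Which barrier is the lower is said only for gaps over 1.0 kcal/mol; either member's barrier starts from the reactant at its lowest located minimum; all barriers here come from one level, B3LYP-D3(BJ)/def2-SVP, in the gas phase; one set of geometries, from B3LYP-D3(BJ)/def2-SVP, serves both kinds of energy, and the harmonic frequencies come from there too; a free energy here means 298.15 K and an ideal gas at 1 atm for every molecule. In electronic energy the calculation gives 60.5 kcal/mol for the trimethylsilyl member and 62.2 kcal/mol for the trifluoromethyl member, a gap of 1.7 kcal/mol with the trimethylsilyl member as the lower. For the trimethylsilyl member the barrier in free energy is 55.6 kcal/mol, for the trifluoromethyl member it is 56.9 kcal/mol: the two lie 1.3 kcal/mol apart, and the trimethylsilyl member has the lower barrier. With the change of the kind of energy the trimethylsilyl member's barrier moves by -4.9 kcal/mol and the trifluoromethyl member's by -5.3 kcal/mol: the gap (the trifluoromethyl member's barrier less the trimethylsilyl member's) goes from +1.7 kcal/mol to +1.3 kcal/mol and so moves by 0.4 kcal/mol. For the 213 pairs counted in this class, which 178 reactions make up, a single barrier moves by a median of 4.1 kcal/mol, the gap of a pair by a median of 0.3 kcal/mol, signs left aside; eight of ten gaps stay within 0.6 kcal/mol; among the 60 pairs with a called gap in electronic energy the order is the same in free energy for 41, the other way round for none and too close to call for 19; the count takes in this pair too. If a further pair of this class is in question, the gap in electronic energy stands for the gap in free energy, give or take 0.6 kcal/mol in eight cases of ten; a barrier by itself moves by 4.1 kcal/mol in the median, at least twice as far as a gap (0.3 kcal/mol); these numbers leave aside how near the harmonic treatment comes to the truth. This pair's gap moves by 0.4 kcal/mol, within the allowance of 0.6 kcal/mol; the trimethylsilyl member has the lower barrier in electronic energy and in free energy alike: the order holds.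

How often such an estimate holds was counted on some computed cases of the class; for further cases it may hold less often.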